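How high is the barrier of this reaction, and what exactly do people mean by "the barrier"?

Start with the drawing: `F/[CH:7]=[CH:5]/[CH:8]=[CH2:2].O=C1OCC[C:1]1=[CH2:6]>>O=C1OCC[C@:1]12[C@@H:7](F)[CH:5]=[CH:8][CH2:2][CH2:6]2`. Fluorine sits on C7, at one end of the chain C7, C5, C8, C2, and C2 at the other end is a bare methylene carbon. In the second molecule, C6 is a methylene carbon double-bonded to C1. C1 belongs to a five-membered ring that holds an ester group, and it stands right next to the carbonyl carbon. C2-C6 and C7-C1 form, and these two new bonds close a six-membered ring that shares C1 with the five-membered ring. C8-C5 rises to a double bond, while C2-C8, C5-C7 and C6-C1 each drop to a single bond. The step drawn here, read from left to right, is a Diels-Alder reaction.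

What would one predict from the structures alone? The forecaster reasoned that the ester carbonyl would pull density out of the C6-C1 double bond. The forecaster assumed that the other partner would be somewhat electron-rich. The forecaster judged that fluorine would neither strongly speed nor strongly slow the reaction. The forecaster pictured a mildly activated reaction. Two pi bonds should be traded for two sigma bonds as a ring closes, so the step should release a great deal of energy. The forecaster thought that the spiro centre and the fluorine on a saturated carbon would trim that gain only slightly.

Before any figure, one agreement: unless something else is named, an energy here is an electronic energy at ωB97M-V/def2-TZVP on geometries from B3LYP-D3(BJ)/def2-SVP in the gas phase and a barrier is counted from the separated molecules. On that footing the calculation arrives at a barrier that comes to 17.1 kcal/mol above the separated molecules, in electronic energy at ωB97M-V/def2-TZVP//B3LYP-D3(BJ)/def2-SVP in the gas phase. The blind forecast of 21.0 kcal/mol for the barrier in electronic energy above the separated molecules at ωB97M-V/def2-TZVP//B3LYP-D3(BJ)/def2-SVP in the gas phase was 3.9 kcal/mol too high.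

Now change the kind of energy, one step at a time. With zero-point energy included, the count reaches a barrier that comes to 19.0 kcal/mol above the separated molecules, in electronic energy with zero-point energy at ωB97M-V/def2-TZVP//B3LYP-D3(BJ)/def2-SVP in the gas phase.

The enthalpy of activation is the heat content of the saddle point minus that of the starting molecules, with zero-point and thermal motion counted in and entropy left out. The enthalpy count shows a barrier that comes to 18.2 kcal/mol above the separated molecules, in enthalpy at ωB97M-V/def2-TZVP//B3LYP-D3(BJ)/def2-SVP in the gas phase.

Free energy, in its harmonic form, gives a barrier that comes to 32.1 kcal/mol above the separated molecules, in free energy (harmonic, 1 atm) at ωB97M-V/def2-TZVP//B3LYP-D3(BJ)/def2-SVP in the gas phase. Handling the low modes after Grimme leads to a barrier that comes to 32.7 kcal/mol above the separated molecules, in free energy (low modes after Grimme, 1 atm) at ωB97M-V/def2-TZVP//B3LYP-D3(BJ)/def2-SVP in the gas phase. A change of standard state brings us to a barrier that comes to 30.2 kcal/mol above the separated molecules, in free energy (harmonic, 1 M) at ωB97M-V/def2-TZVP//B3LYP-D3(BJ)/def2-SVP in the gas phase. The same change with the Grimme treatment yields a barrier that comes to 30.8 kcal/mol above the separated molecules, in free energy (low modes after Grimme, 1 M) at ωB97M-V/def2-TZVP//B3LYP-D3(BJ)/def2-SVP in the gas phase.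

Until now every count began at the separated molecules. The two partners also form a complex, the minimum at the reactant end of the path, and a count can begin there. From that minimum we find a barrier that comes to 21.2 kcal/mol above the complex of the two partners, in electronic energy at ωB97M-V/def2-TZVP//B3LYP-D3(BJ)/def2-SVP in the gas phase. The Grimme free energy from the same start stands as a barrier that comes to 23.9 kcal/mol above the complex of the two partners, in free energy (low modes after Grimme, 1 atm) at ωB97M-V/def2-TZVP//B3LYP-D3(BJ)/def2-SVP in the gas phase.

Where does the step lead?

The two sides show a reaction energy of -49.8 kcal/mol between the separate, relaxed molecules of the two sides, in electronic energy at ωB97M-V/def2-TZVP//B3LYP-D3(BJ)/def2-SVP in the gas phase. The blind forecast of -38.0 kcal/mol for the reaction energy in electronic energy between the separate, relaxed molecules of the two sides at ωB97M-V/def2-TZVP//B3LYP-D3(BJ)/def2-SVP in the gas phase was 11.8 kcal/mol too high. The path has a reaction energy of -45.7 kcal/mol between the minima at the two ends of the path, in electronic energy at ωB97M-V/def2-TZVP//B3LYP-D3(BJ)/def2-SVP in the gas phase. The geometry method has a reaction energy of -42.0 kcal/mol between the minima at the two ends of the path, in electronic energy at B3LYP-D3(BJ)/def2-SVP in the gas phase.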